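`Cc1cc2n(c(=S)c1C#N)CCC[C:1](=[O:6])C2.[RuH:3]<-1<-2<-3<-4<-56(<-[NH2:5]CC[N]6S(=O)(c6ccc(cc6)C)=O)<-[cH]6[c]5(C)[cH]4[c]1(C)[cH]3[c]26C`

The organic partner is a ketone: C1 carries O6 and stands in a seven-membered ring, fused through its nitrogen to a six-membered ring with a thione, a nitrile and a methyl group. It has no bond to the ruthenium complex at the start of the step: `Cc1cc2n(c(=S)c1C#N)CCC[C:1](=[O:6])C2.[RuH:3]<-1<-2<-3<-4<-56(<-[NH2:5]CC[N]6S(=O)(c6ccc(cc6)C)=O)<-[cH]6[c]5(C)[cH]4[c]1(C)[cH]3[c]26C>>Cc1cc2n(c(=S)c1C#N)CCC[C@@H:1]([OH:6])C2.[Ru:3]<-1<-2<-3<-4<-56([NH:5]CC[N]6S(=O)(c6ccc(cc6)C)=O)<-[c]6(C)[cH]5[c]4(C)[cH]1[c]3([cH]62)C`. Both energies and geometries stem from the neural network potential OrbMol v2. An arrow in the drawing marks a ligand atom that lends electrons to the metal, and arrows from neighbouring carbons stand together for one side-on hold. In the starting complex Ru3 bears mesitylene and a tosylated ethylenediamine. The diamine forms a five-membered ring with Ru3 through N5 and its sulfonamide nitrogen. The hydride H3 sits on Ru3, and the proton H5 sits on N5. What happens here is the reduction of a carbonyl group by a ruthenium hydride and the amine bound beside it. As drawn, C1-H3 and O6-H5 form while Ru3-H3 and N5-H5 break. The thione, nitrile and methyl group stay as drawn at both ends, and C1 becomes a stereocentre carrying the new hydroxyl group.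

The drawing leaves three questions open. Do the partners stay together? Does an intermediate interrupt the path? How far has each hydrogen travelled at the saddle point? The two drawn molecules make up one complex at the start and at the end. The path runs through to the alcohol, and it is less sure that no ion pair, with the hydride alone moved, lies on the way behind a saddle point of its own. No bond lengths are given for the start and the end, as too few were checked. C1-H3 is 1.21 Å in the transition structure, and Ru3-H3 comes to 1.97 Å in the transition state. At the saddle point O6-H5 comes to 1.40 Å, and N5-H5 measures 1.13 Å at the saddle point. O6-C1 is 1.32 Å at the transition state, and at the transition state Ru3-N5 reads 2.09 Å. The angle Ru3-H3-C1 is 152° in the transition structure, and at the transition state the angle N5-H5-O6 comes to 165°. At the transition state the hydride lies nearer to carbon than to the metal but still bridges both, and the proton is on the move.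

OrbMol v2 was fitted to ωB97M-V/def2-TZVPD; a small network taught at this level on similar steps corrected the electronic energies. The electronic energies include no zero-point energy, while a hydrogen moves in this step. Gas-phase electronic energy is meant, measured from the starting minimum. The path from ketone to alcohol crosses a saddle point 13.3 kcal/mol above the start. A single conformer and arrangement of the partners was followed, and a lower one is not ruled out. The end lies at 0.7 kcal/mol against the start, which counts as level. The earlier and later steps of the cycle were not calculated.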